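How high is the barrier of the step `C=C[N:5]=[N+:2]=[N-:3].FC(F)C[C:9]#[CH:8]>>C=C[n:5]1[n:2][n:3][cH:8][c:9]1CC(F)F`, and what does its transition state look like?

The forecaster thought at first sight that both reacting molecules would be poorly activated. As drawn, from left to right, this step is a 1,3-dipolar cycloaddition of an azide to an alkyne. Partner A is `C=C[N:5]=[N+:2]=[N-:3]`, which bears N2, N3 and N5, and partner B is `[CH:8]#[C:9]CC(F)F`, which bears C8 and C9. The vinyl group stands on N5, and the chain ending in the difluoromethyl group stands on C9, while C8 carries hydrogen. N3-C8 and N5-C9 are the two bonds that form. The product is drawn with a five-membered ring of three nitrogen atoms and two carbon atoms.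

The forecaster reasoned that the difluoromethyl end would withdraw inductively across the methylene group and could not conjugate with the triple bond, so that partner B would stay an ordinary terminal alkyne. It reasoned that the vinyl group would delocalize the nitrogen lone pair slightly and leave partner A neither strongly nucleophilic nor strongly electrophilic. The forecaster expected such a pairing to react slowly, and it expected the chain to add to the cost by coming near the vinyl group. The forecaster reasoned that the complex of the two partners would lower the reference slightly and push the barrier up a little.

The forecaster expected both forming bonds to be long at the transition state. It reasoned that N3-C8 would be the shorter, since that end would be less encumbered and the terminal nitrogen would be the more reactive site. It expected N5-C9 to stay the longer, with the chain and the vinyl group beside it. The forecaster concluded that the ring would be far from closed and the alkyne only slightly bent, and that the transition state would be central on the path.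

Energies come next. The setting, unless another is named: electronic energy, ωB97M-V/def2-TZVP//B3LYP-D3(BJ)/def2-SVP, the gas phase, with a barrier measured from the complex of the two partners. The barrier in electronic energy above the complex of the two partners in the gas phase, always with the saddle point and the minima on both sides as optimised at B3LYP-D3(BJ)/def2-SVP, comes to 18.7 kcal/mol at B3LYP-D3(BJ)/def2-SVP, 18.4 kcal/mol at B3LYP/6-31G(d), 26.3 kcal/mol at M06-2X/def2-TZVP, 25.4 kcal/mol at ωB97X-D/def2-TZVP and 23.9 kcal/mol at ωB97M-V/def2-TZVP. The blind forecast of 26.0 kcal/mol for the barrier in electronic energy above the complex of the two partners at ωB97M-V/def2-TZVP//B3LYP-D3(BJ)/def2-SVP in the gas phase was 2.1 kcal/mol too high.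

Across the whole step the calculation finds a reaction energy of -67.0 kcal/mol at ωB97M-V/def2-TZVP//B3LYP-D3(BJ)/def2-SVP in the gas phase, in electronic energy, between the minima at the two ends of the path. The path has a single stage, and its saddle point carries a single imaginary frequency of 401i cm-1. The cost of reaching that saddle point divides between the partners: the electronic distortion energy of partner B at B3LYP-D3(BJ)/def2-SVP in the gas phase, 7.7 kcal/mol, is smaller than that of partner A, 19.0 kcal/mol. Against it stands an electronic interaction energy of -12.7 kcal/mol between the two distorted partners at the transition state at B3LYP-D3(BJ)/def2-SVP in the gas phase.

Now the geometry of the forming ring. The optimised structure has N5-C9 measuring 2.22 Å at the transition state. The forecast of 2.30 Å for N5-C9 was 0.08 Å too long, which counts as a hit. At the other end of the alkyne, the same structure has N3-C8 measuring 2.12 Å. The forecast of 2.15 Å for N3-C8 was 0.03 Å too long, which counts as a hit. For comparison, the product ring carries N5-C9 measuring 1.37 Å at the product end of the path and N3-C8 measuring 1.36 Å.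

How far have the bonds come? By bond order is meant the Wiberg bond order in the IAO basis, by charge the IAO charge, at B3LYP-D3(BJ)/def2-SVP. The new bonds stand at an N5-C9 bond order of 0.25 at the transition state and an N3-C8 bond order of 0.32. In the partners themselves the calculation has an N2-N3 bond order of 2.12 and a C9-C8 bond order of 2.53. N5-C9 has covered 21% of the way to its product bond order, and N3-C8 has covered 24% of the way to its product bond order. At the transition state, N3-C8 and N5-C9 are about equally far along. The two forming bonds have made 23% of their change in bond order on average at the transition state. The blind forecast that the transition state would be central does not hold: the transition state is early.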